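`C=C[N:6]=[N+:5]=[N-:3].CC(C)[C:4]1=[CH:9]CCC1`

On the board, a vinyl group sits on N6 at one end of a chain of three nitrogens, and an isopropyl group sits on C4 of a ring double bond whose other carbon, C9, carries a hydrogen: `C=C[N:6]=[N+:5]=[N-:3].CC(C)[C:4]1=[CH:9]CCC1>>C=C[N:6]1[N:5]=[N:3][C@:4]2(C(C)C)CCC[C@H:9]12`. Partner A is `C=C[N:6]=[N+:5]=[N-:3]`, which bears N3, N5 and N6, and partner B is `CC(C)[C:4]1=[CH:9]CCC1`, which bears C4 and C9. The carbon ring of partner B has five atoms. The step drawn here, read from left to right, is a 1,3-dipolar cycloaddition of an azide to an alkene.

Two bonds form, N6-C9 and N3-C4, and the new ring contains N6, N5, N3, C4 and C9. N6-N5 drops to a single bond. C9-C4 drops to a single bond. When we come to how far a bond has changed, bond orders are Wiberg bond orders in the IAO basis and charges are IAO charges, at B3LYP-D3(BJ)/def2-SVP.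

A blind forecaster thought about these structures before any calculation was seen. The forecaster reasoned that the isopropyl group on C4 would delay N3-C4 and leave it the longer forming bond. The forecaster reasoned that N6-C9 at the carbon with the hydrogen should be the shorter bond and the one further along. For the climb, the forecaster reasoned that the substituents on the double bond would add cost. It reasoned that those alkyl groups should also ease the reaction somewhat, and that the vinyl group should do so through conjugation.

Now we go to the saddle point, with a single imaginary frequency of 337i cm-1. The reacting atoms form a ring of five atoms here. Its forming bonds stand at 2.22 Å for N6-C9 and 2.19 Å for N3-C4 at the transition state. The forecast of 2.10 Å for N6-C9 proved 0.12 Å too short, which counts as a hit. The forecast of 2.35 Å for N3-C4 proved 0.16 Å too long.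

How far has each of them come? The bond order of N6-C9 at the transition state, 0.28, and that of N3-C4, 0.32, are about the same. The two forming bonds have made 31% of their change in bond order on average at the transition state, and this is an early transition state. The path has a single stage. On the progress of the two forming bonds, the blind forecast that N6-C9 would be further along than N3-C4 at the transition state stays open: the calculation does not settle it. In the bonds already present, the saddle point has a C9-C4 bond order of 1.50 at the transition state and an N6-N5 bond order of 1.37.

Which way does charge move? Partner B has given up 0.12 e of charge at the transition state, and partner A has taken up 0.12 e of charge at the transition state. Between the frontier orbitals, the gap from the HOMO of partner A to the LUMO of partner B at B3LYP-D3(BJ)/def2-SVP, 7.3 eV, is larger than the gap from the HOMO of partner B to the LUMO of partner A at B3LYP-D3(BJ)/def2-SVP, 5.2 eV.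

How high is the climb? Unless something else is named, barriers are counted from the complex of the two partners and given in electronic energy, in the gas phase, at ωB97M-V/def2-TZVP//B3LYP-D3(BJ)/def2-SVP. The calculation gives a barrier of 23.4 kcal/mol in electronic energy above the complex of the two partners at ωB97M-V/def2-TZVP//B3LYP-D3(BJ)/def2-SVP in the gas phase. The blind forecast of 22.0 kcal/mol for the barrier in electronic energy above the complex of the two partners at ωB97M-V/def2-TZVP//B3LYP-D3(BJ)/def2-SVP in the gas phase proved 1.4 kcal/mol too low, which counts as a hit.

What does it cost to bend each partner into shape? The electronic distortion energy of partner A at B3LYP-D3(BJ)/def2-SVP in the gas phase, 21.2 kcal/mol, is larger than that of partner B, 8.3 kcal/mol. Against that stands an electronic interaction energy of -17.1 kcal/mol between the two distorted partners at the transition state at B3LYP-D3(BJ)/def2-SVP in the gas phase.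

Where does the step end? The calculation arrives at a reaction energy of -30.7 kcal/mol in electronic energy between the minima at the two ends of the path at ωB97M-V/def2-TZVP//B3LYP-D3(BJ)/def2-SVP in the gas phase.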